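Same two bottles, two possible products. One partner is the azide `Clc1ccc([N:5]=[N+:1]=[N-:3])cc1`, the other is the small alkene `C/[CH:7]=[CH:8]/CC#N`. The azide offers two ends for new bonds: N5, which carries the chlorophenyl ring, and the terminal N3, with N1 between them. The alkene offers C7, which carries the methyl group, and C8, which carries the arm ending in the cyano group. Each end of the azide has to find one end of the alkene, and there are exactly two ways of pairing them.

Path 1 is drawn as `Clc1ccc([N:5]=[N+:1]=[N-:3])cc1.C/[CH:7]=[CH:8]/CC#N>>C[C@@H:7]1[N:5](c2ccc(Cl)cc2)[N:1]=[N:3][C@H:8]1CC#N`. Here N5-C7 forms and N3-C8 forms. Path 2 is drawn as `Clc1ccc([N:5]=[N+:1]=[N-:3])cc1.C/[CH:7]=[CH:8]/CC#N>>C[C@@H:7]1[N:3]=[N:1][N:5](c2ccc(Cl)cc2)[C@H:8]1CC#N`. Here N5-C8 forms and N3-C7 forms. Both products are drawn with a five-membered ring. On path 1 the nitrogen with the chlorophenyl ring ends up bonded to the carbon with the methyl group. On path 2 that nitrogen ends up bonded to the carbon with the cyano arm. On either path the alkene's double bond drops to a single bond, and N5-N1 drops to a single bond.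

That leaves a few things to ask before choosing what to look for in a crude mixture. What does each transition state look like? What barrier does each pairing have, and is there a gap worth naming? Do the two products differ in energy?

Take the transition states in turn, and note that the charges are IAO charges and the bond orders are of Wiberg's kind, in the IAO basis, at B3LYP-D3(BJ)/def2-SVP. On path 1 the reacting atoms form a ring of five atoms. N5-C7 has made 33% of its change in bond order at the transition state of path 1, and N3-C8 has made 38% of its change in bond order. Path 2 also has a ring of five reacting atoms, with the partners swapped. N5-C8 has made 33% of its change in bond order at the transition state of path 2, and N3-C7 has made 40% of its change in bond order. Where does that place these structures along the way? The transition state is early in both paths.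

Now for the heights. Unless the sentence names something else, read every energy as electronic energy at ωB97M-V/def2-TZVP on geometries from B3LYP-D3(BJ)/def2-SVP in the gas phase and every barrier as measured from the separated molecules. For the two paths, the barrier in electronic energy above the separated molecules at ωB97M-V/def2-TZVP//B3LYP-D3(BJ)/def2-SVP in the gas phase on path 1, 18.7 kcal/mol, and that on path 2, 19.4 kcal/mol, are about the same. As a gap, the barrier in electronic energy above the separated molecules at ωB97M-V/def2-TZVP//B3LYP-D3(BJ)/def2-SVP in the gas phase of path 2 and that of path 1 lie 0.7 kcal/mol apart, which counts as about the same. On the choice between them, path 1 and path 2 lie too close to name a winner. And the two products? The reaction energy in electronic energy between the separate, relaxed molecules of the two sides at ωB97M-V/def2-TZVP//B3LYP-D3(BJ)/def2-SVP in the gas phase on path 1, -31.8 kcal/mol, and that on path 2, -31.4 kcal/mol, are about the same.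

What, then, differs between the two transition states? Start with the atoms that make the new bonds. N5 has a different carbon partner on each path. For this atom, the charge on N5 at the transition state of path 1, -0.19 e, and that at the transition state of path 2, -0.20 e, are about the same. The terminal N3 bonds to C8 on path 1 and to C7 on path 2. Here the charge on N3 at the transition state of path 1, -0.17 e, is more negative than that at the transition state of path 2, -0.14 e.

The alkene carbons deserve the same look. The calculation has C7 with a charge of -0.08 e at the transition state of path 1 and C8 with a charge of -0.14 e. Path 2 shows C8 with a charge of -0.10 e at the transition state of path 2 and C7 with a charge of -0.12 e.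

Last comes the pair of barriers from the method behind the geometries: the barrier in electronic energy above the separated molecules at B3LYP-D3(BJ)/def2-SVP in the gas phase on path 1, 12.2 kcal/mol, and that on path 2, 13.0 kcal/mol, are about the same.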